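`c1cc([C:3]([CH:4]=[C:10]=[O:2])=[O:9])ccn1.C[C:7]#[CH:1]`

I see one difference between the two structures: the group on C3. In one member it is 4-pyridyl, in the other fluoro. The 4-pyridyl reaction is `c1cc([C:3]([CH:4]=[C:10]=[O:2])=[O:9])ccn1.C[C:7]#[CH:1]>>C[c:7]1[c:10](=[O:2])[cH:4][c:3](-c2ccncc2)[o:9][cH:1]1`. The fluoro reaction is `F[C:3]([CH:4]=[C:10]=[O:2])=[O:9].C[C:7]#[CH:1]>>C[c:7]1[c:10](=[O:2])[cH:4][c:3](F)[o:9][cH:1]1`. The alkyne partner is the same in both: `C#CC`.

I read the drawings. O9 is the carbonyl oxygen on C3, and it bonds to C1, the alkyne carbon carrying hydrogen. C10 carries O2, and it bonds to C7, the alkyne carbon carrying the methyl group. So O9-C1 and C10-C7 are the two bonds that form. C3-C4 rises to a double bond. O9-C3 drops to a single bond, and so does C4-C10. C1-C7 drops from a triple to a double bond. Each product holds a new ring of six atoms.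

Now I place the change. C3 belongs to neither forming bond. It is bonded directly to O9, one end of a forming bond. It stands two bonds from C10, through C4.

My questions are plain. Does swapping the group on C3 move the barrier? Does it alter how far each new bond has come at the transition state? Does it alter where the step ends?

I need energies now. Energies are given in electronic energy at ωB97M-V/def2-TZVP//B3LYP-D3(BJ)/def2-SVP in the gas phase, unless something else is named, and a barrier is counted from the separated molecules. I begin with the barrier. In the calculation, from the 4-pyridyl member to the fluoro member the barrier in electronic energy above the separated molecules at ωB97M-V/def2-TZVP//B3LYP-D3(BJ)/def2-SVP in the gas phase goes up by 1.5 kcal/mol, from 24.2 kcal/mol to 25.7 kcal/mol.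

Now the transition states, and I need my terms for them. By bond order is meant the Wiberg bond order in the IAO basis, by charge the IAO charge, at B3LYP-D3(BJ)/def2-SVP. The group stands on C3, and C3 is bonded to O9. The bond to ask about now is O9-C1, and I set it against C10-C7 in each member. Which of the two has come further? In the optimised structures, C10-C7 is further along than O9-C1 at the transition state of the 4-pyridyl member. For the other member, at the transition state of the fluoro member, O9-C1 is less advanced than C10-C7.

Where on the path do these saddle points stand? The transition state is early in both members.

I go through the remaining details: the progress of each new bond, and the charges on the four atoms that join. The two members are about the same in the share of its change in bond order that O9-C1 has made, the share of its change in bond order that C10-C7 has made, the charge on O9, the charge on C10, the charge on C1 and the charge on C7, all at the transition state.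

I turn to the end of the step. The products are `Cc1coc(-c2ccncc2)cc1=O` and `Cc1coc(F)cc1=O`. Setting each against its separated partners, the reaction energy in electronic energy between the separate, relaxed molecules of the two sides at ωB97M-V/def2-TZVP//B3LYP-D3(BJ)/def2-SVP in the gas phase for the 4-pyridyl member, -56.1 kcal/mol, is lower than that for the fluoro member, -42.5 kcal/mol.

I have one further pair of barriers to set beside the first. The barrier in electronic energy above the separated molecules at B3LYP-D3(BJ)/def2-SVP in the gas phase for the 4-pyridyl member, 16.0 kcal/mol, is lower than that for the fluoro member, 17.5 kcal/mol.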